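In `CC[C:9](C)=[C:5]=O`, C9 carries an ethyl and a methyl group, and its double bond goes to C5, which carries an oxygen. In `CC(C)[CH:7]=[C:4]=O`, C7 carries an isopropyl group and one hydrogen, and its double bond goes to C4, which carries the other oxygen. The drawn product is `CC[C@:9]1(C)[C:5](=O)[C@H:7](C(C)C)[C:4]1=O`. Its ring has four atoms, running C9, C5, C7, C4, and both oxygens stay on ring carbons as carbonyl groups. C9-C4 forms and C5-C7 forms, so each substituted carbon ends up bonded to the carbonyl carbon of the other molecule. C9-C5 drops to a single bond, and C7-C4 drops to a single bond.

As drawn, from left to right, this step is a [2+2] cycloaddition of two ketenes to a cyclobutane-1,3-dione.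

How high is the barrier of this step? What number does that one saddle point carry once the kind of energy changes, once the level changes, once a solvent enters? And where does the step end up in energy?

The level is ωB97M-V/def2-TZVP//B3LYP-D3(BJ)/def2-SVP in the gas phase and the energies are given in electronic energy, unless something else is named; a barrier is counted from the separated molecules.

For this pair of ketenes, the calculation finds a barrier of 15.4 kcal/mol in electronic energy above the separated molecules at ωB97M-V/def2-TZVP//B3LYP-D3(BJ)/def2-SVP in the gas phase. Note to self: everything below belongs to that same saddle point.

Zero-point energy is the vibrational energy that molecules keep even in their lowest state. Counting that term, the climb stands at a barrier of 16.5 kcal/mol in electronic energy with zero-point energy above the separated molecules at ωB97M-V/def2-TZVP//B3LYP-D3(BJ)/def2-SVP in the gas phase. Next in line is a barrier of 16.0 kcal/mol in enthalpy above the separated molecules at ωB97M-V/def2-TZVP//B3LYP-D3(BJ)/def2-SVP in the gas phase.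

Free energy comes in four versions here: two treatments of the low modes, two standard states. The plain version comes to a barrier of 29.0 kcal/mol in free energy (harmonic, 1 atm) above the separated molecules at ωB97M-V/def2-TZVP//B3LYP-D3(BJ)/def2-SVP in the gas phase. Switching the low modes brings a barrier of 30.1 kcal/mol in free energy (low modes after Grimme, 1 atm) above the separated molecules at ωB97M-V/def2-TZVP//B3LYP-D3(BJ)/def2-SVP in the gas phase. Changing the standard state, with the plain modes back, gives a barrier of 27.1 kcal/mol in free energy (harmonic, 1 M) above the separated molecules at ωB97M-V/def2-TZVP//B3LYP-D3(BJ)/def2-SVP in the gas phase. With both changes, the calculation arrives at a barrier of 28.2 kcal/mol in free energy (low modes after Grimme, 1 M) above the separated molecules at ωB97M-V/def2-TZVP//B3LYP-D3(BJ)/def2-SVP in the gas phase.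

What do other levels give on the same geometries? With the saddle point and the minima on both sides kept as optimised at B3LYP-D3(BJ)/def2-SVP, the barrier in electronic energy above the separated molecules in the gas phase comes to 11.6 kcal/mol at B3LYP-D3(BJ)/def2-SVP, 17.9 kcal/mol at B3LYP/6-31G(d), 16.8 kcal/mol at M06-2X/def2-TZVP and 15.4 kcal/mol at ωB97M-V/def2-TZVP.

Now two of those as shifts against the level of the geometry itself. To start, set against B3LYP-D3(BJ)/def2-SVP, B3LYP/6-31G(d)//B3LYP-D3(BJ)/def2-SVP raises the barrier, counted from the separated molecules, by 6.3 kcal/mol, both in electronic energy in the gas phase. Beside that, set against B3LYP-D3(BJ)/def2-SVP, M06-2X/def2-TZVP//B3LYP-D3(BJ)/def2-SVP raises the barrier, counted from the separated molecules, by 5.2 kcal/mol, both in electronic energy in the gas phase.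

Solvent is the last variable, and two solvents appear, the first under two continuum models. To begin, going from the gas phase to a conductor-like polarizable continuum model of acetonitrile at B3LYP-D3(BJ)/def2-SVP, in electronic energy, lowers the barrier, counted from the separated molecules, by 4.7 kcal/mol. Then, going from the gas phase to the SMD (solvation model based on density) continuum model of acetonitrile at B3LYP-D3(BJ)/def2-SVP, in electronic energy, lowers the barrier, counted from the separated molecules, by 4.2 kcal/mol. Lastly, going from the gas phase to a conductor-like polarizable continuum model of toluene at B3LYP-D3(BJ)/def2-SVP, in electronic energy, lowers the barrier, counted from the separated molecules, by 2.5 kcal/mol.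

That leaves the end of the step, where the four-membered ring stands closed. For this, the calculation places a reaction energy of -28.3 kcal/mol in electronic energy between the minima at the two ends of the path at ωB97M-V/def2-TZVP//B3LYP-D3(BJ)/def2-SVP in the gas phase. Beside it stands a reaction energy of -27.2 kcal/mol in electronic energy between the minima at the two ends of the path at B3LYP-D3(BJ)/def2-SVP in the gas phase.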